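`C[C:6]1=[C:7](Oc2ccccc2)[CH2:1]O[CH2:3]1>>C[c:6]1[c:7](Oc2ccccc2)[cH:1]o[cH:3]1.[H][H]`

`C[C:6]1=[C:7](c2ccc([N+](=O)[O-])cc2)[CH2:1]O[CH2:3]1>>C[c:6]1[c:7](-c2ccc([N+](=O)[O-])cc2)[cH:1]o[cH:3]1.[H][H]`

The two reactions drawn here belong to one class: read from left to right, each is a loss of dihydrogen from a five-membered ring (a 1,4-elimination across the ring).

Between the phenoxy member and the 4-nitrophenyl member one thing is swapped: the group on C7. In the phenoxy member an oxygen atom links C7 to a benzene ring. In the 4-nitrophenyl member a carbon of the benzene ring is bonded straight to C7, and a nitro group stands on the ring carbon opposite it. Everything else in the two reactants is the same. Each is a five-membered ring of four carbons and one oxygen, a dihydrofuran. The ring oxygen joins two methylene carbons, C1 and C3. C1 is bonded to C7, C3 to C6, and C6 and C7 share the ring's double bond, with a methyl group on C6. The bond changes are the same in both members. H1-C1 breaks and C3-H3 breaks, one on each side of the ring oxygen, and a new bond H1-H3 forms between the two hydrogens that leave. In the ring, C1-C7 rises to a double bond, C6-C3 rises to a double bond, and C7-C6 drops to a single bond. The changed group is attached to C7, which carries no hydrogen that leaves. C7 stands right next to C1, which loses H1, and C3 is two bonds from C7, through C6. The products are dihydrogen and a furan that keeps the methyl group on C6 and the changed group on C7.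

Both members' barriers are counted from the reactant at its lowest located minimum; both kinds of energy are asked on one set of geometries, optimised at B3LYP-D3(BJ)/def2-SVP, with the harmonic frequencies from there; the level and the medium stay the same throughout: B3LYP-D3(BJ)/def2-SVP, in the gas phase; gaps of 1.0 kcal/mol or less are left uncalled; for the free energies every molecule counts as an ideal gas at 1 atm and 298.15 K.

The barriers in electronic energy are 51.6 kcal/mol for the phenoxy member and 51.0 kcal/mol for the 4-nitrophenyl member, a gap of 0.6 kcal/mol: too close to call.

In free energy one finds a barrier of 48.1 kcal/mol for the phenoxy member and of 47.0 kcal/mol for the 4-nitrophenyl member: the two lie 1.1 kcal/mol apart, and the 4-nitrophenyl member has the lower barrier.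

The phenoxy member's barrier moves by -3.5 kcal/mol from electronic energy to free energy, the 4-nitrophenyl member's by -4.0 kcal/mol; taken as the 4-nitrophenyl member's barrier less the phenoxy member's, the gap is -0.6 kcal/mol in electronic energy and -1.1 kcal/mol in free energy, a move of 0.5 kcal/mol.

Taking the counted pairs of the class together, 213 pairs of 178 reactions, a single barrier moves by a median of 4.1 kcal/mol, the gap of a pair by a median of 0.3 kcal/mol, signs left aside; eight of ten gaps keep within 0.6 kcal/mol; among the 60 pairs with a called gap in electronic energy the order is the same in free energy for 41, the other way round for none and too close to call for 19; this pair is among those counted.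

When a further pair of the class is taken up, the gap in electronic energy stands for the gap in free energy, give or take 0.6 kcal/mol in eight cases of ten; a barrier by itself moves by 4.1 kcal/mol in the median, at least twice as far as a gap (0.3 kcal/mol); none of these numbers says how accurate the harmonic treatment is.

The gap of this pair moves by 0.5 kcal/mol, which lies within the 0.6 kcal/mol of eight in ten; too close to call in electronic energy, the pair's order is called in free energy: the 4-nitrophenyl member has the lower barrier.

How often such an estimate holds was counted on some computed cases of the class; for further cases it may hold less often.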